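`Br[C:2]([CH:9]=[CH2:3])=[CH2:1].Fc1cc(F)cc([CH:8]=[O:6])c1`

We start with what is drawn. A bromine sits on C2, the inner diene carbon next to the methylene end C1, and C9 links C2 to the second methylene end, C3. The other molecule carries an aldehyde: C8 holds the doubly bonded O6 and a phenyl ring with two fluorines. We write the whole step on the board: `Br[C:2]([CH:9]=[CH2:3])=[CH2:1].Fc1cc(F)cc([CH:8]=[O:6])c1>>Fc1cc(F)cc([C@@H:8]2[CH2:1][C:2](Br)=[CH:9][CH2:3][O:6]2)c1`.

As drawn, from left to right, this step is a hetero-Diels-Alder reaction of a diene with a heterodienophile.

Now we follow the bonds. C1-C8 forms, C3-O6 forms, and a ring of six atoms closes. C2-C9 rises to a double bond, while C1-C2, C9-C3 and C8-O6 each drop to a single bond.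

What should such a step cost, going by the structures alone? The forecaster judged that the two fluorines would make the aldehyde a better partner. The forecaster reasoned that the carbonyl would stay reluctant with no acid catalyst, and that its strong, polar pi bond would keep the barrier up. The forecaster reasoned that trading two pi bonds for two new sigma bonds should release energy. It reasoned that the release should be smaller than in an all-carbon ring closure because the carbonyl pi bond was strong and the product gave up the conjugation between aldehyde and aryl ring.

Now we need numbers, and with them a convention: here the level is ωB97M-V/def2-TZVP//B3LYP-D3(BJ)/def2-SVP in the gas phase, energies are told in electronic energy and a barrier is measured from the separated molecules, save where something else is named. The calculation gives a barrier that comes to 22.4 kcal/mol above the separated molecules, in electronic energy at ωB97M-V/def2-TZVP//B3LYP-D3(BJ)/def2-SVP in the gas phase. The blind forecast of 27.0 kcal/mol for the barrier in electronic energy above the separated molecules at ωB97M-V/def2-TZVP//B3LYP-D3(BJ)/def2-SVP in the gas phase lies 4.6 kcal/mol over the calculated value.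

Where do we count from? Taking the complex of the two partners as the zero, we arrive at a barrier that comes to 26.5 kcal/mol above the complex of the two partners, in electronic energy at ωB97M-V/def2-TZVP//B3LYP-D3(BJ)/def2-SVP in the gas phase.

Next we keep the geometries and change the level. On the geometries optimised at B3LYP-D3(BJ)/def2-SVP, the saddle point's and those of the minima on both sides, the barrier in electronic energy above the separated molecules in the gas phase comes to 17.2 kcal/mol at B3LYP-D3(BJ)/def2-SVP, 16.8 kcal/mol at B3LYP-D3(BJ)/6-31G(d), 21.0 kcal/mol at B3LYP-D3(BJ)/def2-TZVP, 22.4 kcal/mol at M06-2X/def2-TZVP and 22.4 kcal/mol at ωB97M-V/def2-TZVP. Each of these we can hold against the geometry's own level. With B3LYP-D3(BJ)/def2-SVP as the reference, B3LYP-D3(BJ)/6-31G(d)//B3LYP-D3(BJ)/def2-SVP moves the barrier, counted from the separated molecules, by no more than 0.4 kcal/mol, in electronic energy in the gas phase: the two values count as about the same. In the next comparison, with B3LYP-D3(BJ)/def2-SVP as the reference, B3LYP-D3(BJ)/def2-TZVP//B3LYP-D3(BJ)/def2-SVP gives a barrier, counted from the separated molecules, that is 3.8 kcal/mol higher, in electronic energy in the gas phase. And in the last of the three, with B3LYP-D3(BJ)/def2-SVP as the reference, M06-2X/def2-TZVP//B3LYP-D3(BJ)/def2-SVP gives a barrier, counted from the separated molecules, that is 5.2 kcal/mol higher, in electronic energy in the gas phase.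

One more comparison remains. The barrier, counted from the separated molecules, moves by 0.8 kcal/mol on the way from the gas phase into a conductor-like polarizable continuum model of acetonitrile, at B3LYP-D3(BJ)/def2-SVP, in electronic energy: the two values count as about the same. With the second model of that medium, the barrier, counted from the separated molecules, moves by 0.4 kcal/mol on the way from the gas phase into the SMD (solvation model based on density) continuum model of acetonitrile, at B3LYP-D3(BJ)/def2-SVP, in electronic energy: the two values count as about the same. Turning to the other medium, the barrier, counted from the separated molecules, moves by 0.4 kcal/mol on the way from the gas phase into a conductor-like polarizable continuum model of toluene, at B3LYP-D3(BJ)/def2-SVP, in electronic energy: the two values count as about the same. With its second model, the barrier, counted from the separated molecules, moves by 0.6 kcal/mol on the way from the gas phase into the SMD (solvation model based on density) continuum model of toluene, at B3LYP-D3(BJ)/def2-SVP, in electronic energy: the two values count as about the same.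

Where does the step lead? The step has a reaction energy of -26.8 kcal/mol between the separate, relaxed molecules of the two sides, in electronic energy at ωB97M-V/def2-TZVP//B3LYP-D3(BJ)/def2-SVP in the gas phase. The path has a reaction energy of -21.6 kcal/mol between the minima at the two ends of the path, in electronic energy at ωB97M-V/def2-TZVP//B3LYP-D3(BJ)/def2-SVP in the gas phase. The path also has a reaction energy of -18.6 kcal/mol between the minima at the two ends of the path, in electronic energy at B3LYP-D3(BJ)/def2-SVP in the gas phase. The blind forecast of -18.0 kcal/mol for the reaction energy in electronic energy between the separate, relaxed molecules of the two sides at ωB97M-V/def2-TZVP//B3LYP-D3(BJ)/def2-SVP in the gas phase lies 8.8 kcal/mol over the calculated value.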